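Question: what does the step `C[C:9](=[CH2:2])[CH-:8][N+:3](c1cccnc1)=[CH2:6]>>C[C:9]1=[CH:8][N:3](c2cccnc2)[CH2:6][CH2:2]1` change in its bonds, and what does the calculation give for its barrier? As drawn, from left to right, this step is a 1,5-electrocyclisation of a C-vinyl azomethine ylide. In the reactant `[CH2:2]=[C:9](C)[CH-:8][N+:3](=[CH2:6])c1cccnc1`, C9 carries a methyl group and is joined by a double bond to C2, a methylene end. C6 is the other methylene end, joined by a double bond to N3. N3 bears the formal positive charge and a pyridine ring, bonded through the ring carbon that stands two bonds from the ring nitrogen. C8, a carbon with one hydrogen and the formal negative charge, links N3 to C9. The two methylene ends are the atoms that join: C6-C2 forms, the one new bond of the step. N3-C6 drops to a single bond, C9-C2 drops to a single bond, and C8-C9 rises to a double bond. The product `C[C:9]1=[CH:8][N:3](c2cccnc2)[CH2:6][CH2:2]1` carries no formal charge and is a five-membered ring of N3, C6, C2, C9 and C8. Each barrier stands above the reactant at its lowest located minimum; every barrier here is an electronic energy at B3LYP-D3(BJ)/def2-SVP; every structure stays as optimised in the gas phase; a solvent model changes the energy alone. This step has a barrier of 7.9 kcal/mol in a conductor-like polarizable continuum model of acetonitrile and one of 7.4 kcal/mol in the SMD (solvation model based on density) continuum model of acetonitrile; the shift with the change of model is -0.5 kcal/mol. In the class as counted, 169 steps, the shifts centre on a median of -0.5 kcal/mol, with eight of ten inside -0.6 kcal/mol to -0.3 kcal/mol; this step belongs to those counted and lies within that span. As for a further step of this class, take 0.5 kcal/mol off its barrier in the conductor-like model of acetonitrile to estimate the one in the SMD model of acetonitrile; the margin that goes with the estimate is 0.2 kcal/mol (so far does the span reach from its median); the margin is as wide as the shift scatters in the class and says nothing of a model's accuracy. For the step at hand, 7.9 kcal/mol less 0.5 kcal/mol gives 7.4 kcal/mol, the very value computed in the SMD model of acetonitrile, to the tenth; had nothing been taken off, 0.5 kcal/mol would lie between the two.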